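`C[N-:5][N+:2]#[C:7]C(F)(F)F.N#CC[CH:1]=[CH2:3]`

Two bonds have to be made in this step, C7-C1 and N5-C3, and no bond of the drawn structures is broken outright. The partners are `C[N-:5][N+:2]#[C:7]C(F)(F)F`, in which C7 carries the trifluoromethyl group and N5 a methyl group, and the alkene `N#CC[CH:1]=[CH2:3]`, whose C1 bears the cyanomethyl substituent while C3 is the unsubstituted methylene end. As C7 is joined to C1 and N5 to C3, the triple bond C7-N2 drops to a double bond and the double bond C1-C3 drops to a single bond. The product is `C[N:5]1[N:2]=[C:7](C(F)(F)F)[C@H:1](CC#N)[CH2:3]1`, a heterocycle of five members with the trifluoromethyl group and the cyanomethyl group on neighbouring carbon atoms. At the saddle point the reacting atoms form a ring of five atoms.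

The saddle point and the minima on both sides were optimised at B3LYP-D3(BJ)/def2-SVP; every other level discussed below is a single point on those structures. How high is the barrier for this step, how much energy is set free, and by how much does each answer differ among the levels applied? On conventions, barriers are counted from the separated molecules; unless something else is named they are given in electronic energy, in the gas phase, at B3LYP-D3(BJ)/def2-SVP. The geometry's own level yields a barrier in electronic energy above the separated molecules at B3LYP-D3(BJ)/def2-SVP in the gas phase that comes to 2.4 kcal/mol. For the whole step it gives a reaction energy of -71.2 kcal/mol in electronic energy between the separate, relaxed molecules of the two sides at B3LYP-D3(BJ)/def2-SVP in the gas phase.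

Among the single points, the first to consider has a barrier in electronic energy above the separated molecules at B3LYP/6-31G(d)//B3LYP-D3(BJ)/def2-SVP in the gas phase that comes to 7.8 kcal/mol; in electronic energy in the gas phase, the change from B3LYP-D3(BJ)/def2-SVP to B3LYP/6-31G(d)//B3LYP-D3(BJ)/def2-SVP raises the barrier, counted from the separated molecules, by 5.4 kcal/mol. The accompanying value for the step is a reaction energy of -64.6 kcal/mol in electronic energy between the separate, relaxed molecules of the two sides at B3LYP/6-31G(d)//B3LYP-D3(BJ)/def2-SVP in the gas phase. Next comes a barrier in electronic energy above the separated molecules at M06-2X/6-31G(d)//B3LYP-D3(BJ)/def2-SVP in the gas phase that comes to 5.1 kcal/mol, and in electronic energy in the gas phase, the change from B3LYP-D3(BJ)/def2-SVP to M06-2X/6-31G(d)//B3LYP-D3(BJ)/def2-SVP raises the barrier, counted from the separated molecules, by 2.7 kcal/mol. Here the calculation finds a reaction energy of -79.1 kcal/mol in electronic energy between the separate, relaxed molecules of the two sides at M06-2X/6-31G(d)//B3LYP-D3(BJ)/def2-SVP in the gas phase.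

The remaining two levels share one functional and differ in basis set. With the first basis set the result is a barrier in electronic energy above the separated molecules at ωB97X-D/def2-SVP//B3LYP-D3(BJ)/def2-SVP in the gas phase that comes to 5.3 kcal/mol, beside a reaction energy of -80.3 kcal/mol in electronic energy between the separate, relaxed molecules of the two sides at ωB97X-D/def2-SVP//B3LYP-D3(BJ)/def2-SVP in the gas phase. As for the difference, in electronic energy in the gas phase, the change from B3LYP-D3(BJ)/def2-SVP to ωB97X-D/def2-SVP//B3LYP-D3(BJ)/def2-SVP raises the barrier, counted from the separated molecules, by 2.9 kcal/mol. With the second basis set one obtains a barrier in electronic energy above the separated molecules at ωB97X-D/def2-TZVP//B3LYP-D3(BJ)/def2-SVP in the gas phase that comes to 8.9 kcal/mol, beside a reaction energy of -71.8 kcal/mol in electronic energy between the separate, relaxed molecules of the two sides at ωB97X-D/def2-TZVP//B3LYP-D3(BJ)/def2-SVP in the gas phase. For this last single point, in electronic energy in the gas phase, the change from B3LYP-D3(BJ)/def2-SVP to ωB97X-D/def2-TZVP//B3LYP-D3(BJ)/def2-SVP raises the barrier, counted from the separated molecules, by 6.5 kcal/mol.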